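Notes to self, starting from the drawing: `CC[N+:8](=[CH2:2])[O-:1].CC[N:3]=[C:7]=S>>CC[N:8]1[CH2:2][N:3](CC)[C:7](=S)[O:1]1`. Labels first: partner A is `[CH2:2]=[N+:8]([O-:1])CC`, which bears O1, C2 and N8, and partner B is `CC[N:3]=[C:7]=S`, which bears N3 and C7. N8 carries an ethyl group, a formal positive charge, the negatively charged O1 and a double bond to the methylene end C2. N3 carries the other ethyl group and a double bond to C7, and C7 also has a double bond to sulfur.

The step drawn here, read from left to right, is a 1,3-dipolar cycloaddition of a nitrone to an isothiocyanate. This way round at the carbon-nitrogen double bond is one of several ways in which these two partners could add: at either double bond of the isothiocyanate group, and either way round at each; calculation alone does not settle which way such partners take in an experiment.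

What has to change? C2-N3 and O1-C7 form, so a ring closes. The product ring has five atoms: N8, C2, N3, C7 and O1. C2-N8 drops to a single bond, and N3-C7 drops to a single bond. Nothing breaks outright in the drawing.

Open questions for the path: is there an intermediate between the two sides, or one saddle point? If the new bonds form in one passage, does one come first? Which partner gives electrons? How high is the climb, and where does the step end?

On the first one, the path has a single stage, and the saddle point has a single imaginary frequency of 223i cm-1. The optimised structure there has 2.43 Å for C2-N3 and 1.65 Å for O1-C7 at the transition state. The closed ring has C2-N3 measuring 1.45 Å at the product end of the path and O1-C7 measuring 1.36 Å.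

How far has each bond come? Bond orders are Wiberg bond orders in the IAO basis and charges are IAO charges, at B3LYP-D3(BJ)/def2-SVP. At the saddle point, the new bonds are C2-N3 with a bond order of 0.17 at the transition state and O1-C7 with a bond order of 0.62. The bonds already present are C2-N8 with a bond order of 1.61, N3-C7 with a bond order of 1.73 and N8-O1 with a bond order of 1.08. In terms of progress, C2-N3 has made 17% of its change in bond order, and O1-C7 has made 58% of its change in bond order. As for the sequence, along the path O1-C7 changes before C2-N3. On average the two forming bonds stand at 38% of their change in bond order at the transition state, and the transition state is early.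

Now the electrons. Partner A has given up 0.36 e of charge at the transition state, and partner B has taken up 0.36 e of charge at the transition state. Separately, for the frontier orbitals, the gap from the HOMO of partner B to the LUMO of partner A at B3LYP-D3(BJ)/def2-SVP, 5.8 eV, is smaller than the gap from the HOMO of partner A to the LUMO of partner B at B3LYP-D3(BJ)/def2-SVP, 6.1 eV.

Last, the energies. Unless something else is named, an energy here is a free energy (low modes after Grimme, 1 M) at PBE0-D3(BJ)/def2-SVP on geometries from B3LYP-D3(BJ)/def2-SVP in the gas phase and a barrier is counted from the separated molecules. The calculation gives a barrier of 23.7 kcal/mol above the separated molecules, in free energy (low modes after Grimme, 1 M) at PBE0-D3(BJ)/def2-SVP//B3LYP-D3(BJ)/def2-SVP in the gas phase. For the end of the step, it has a reaction energy that comes to -18.7 kcal/mol between the separate, relaxed molecules of the two sides, in free energy (low modes after Grimme, 1 M) at PBE0-D3(BJ)/def2-SVP//B3LYP-D3(BJ)/def2-SVP in the gas phase.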